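One group separates the two reactants: `CC[C@@H:4](C)[c:2]1[n:3][o:6][c:1](=O)[o:7]1` carries an ethyl group on C4, and `C[C@H:4]([c:2]1[n:3][o:6][c:1](=O)[o:7]1)c1c(F)c(F)c(F)c(F)c1F` carries a pentafluorophenyl group there. Each C4 also holds a methyl group and a hydrogen. Both reactants carry a five-membered ring. C4 is attached to its ring at C2, and the ring runs on through N3, O6, C1 and O7.

For the ethyl member the reaction is drawn as `CC[C@@H:4](C)[c:2]1[n:3][o:6][c:1](=O)[o:7]1>>CC[C@@H:4](C)[N:3]=[C:2]=[O:7].O=[C:1]=[O:6]`. C4-C2 breaks and C4-N3 forms, N3-O6 breaks and C1-O7 breaks. C1 departs with O6 as carbon dioxide, and N3, C2 and O7 end as a chain on C4. C4 loses one bond and gains another, and the varied group sits directly on that atom.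

What does the change on C4 do to the barrier? For the energies, unless something else is named, an energy here is an electronic energy at ωB97M-V/def2-TZVP on geometries from B3LYP-D3(BJ)/def2-SVP in the gas phase, and a barrier is counted from the reactant at its lowest located minimum. In the calculation, going from the ethyl member to the pentafluorophenyl member raises the barrier in electronic energy above the reactant at its lowest located minimum at ωB97M-V/def2-TZVP//B3LYP-D3(BJ)/def2-SVP in the gas phase by 1.7 kcal/mol, from 40.9 kcal/mol to 42.6 kcal/mol.

What do the two transition states look like? The group stands on C4. The bonds to ask about are C4-N3 and C4-C2, and then the ring bonds N3-O6 and C1-O7. The optimised structures have 2.22 Å for C4-N3 and 1.58 Å for C4-C2 and 1.94 Å for N3-O6 and 2.15 Å for C1-O7 at the transition state of the ethyl member, beside 2.23 Å for C4-N3 and 1.59 Å for C4-C2 and 1.91 Å for N3-O6 and 2.18 Å for C1-O7 at the transition state of the pentafluorophenyl member. For the progress of each bond, bond orders are Wiberg bond orders in the IAO basis, at B3LYP-D3(BJ)/def2-SVP. Side by side, the two members are about the same in the C4-N3 distance, the C4-C2 distance, the N3-O6 distance, the share of its change in bond order that C4-N3 has made, the share of its change in bond order that C4-C2 has made, the share of its change in bond order that N3-O6 has made and the share of its change in bond order that C1-O7 has made, all at the transition state. The remaining distance pairs C1-O7 measuring 2.15 Å at the transition state of the ethyl member with C1-O7 measuring 2.18 Å at the transition state of the pentafluorophenyl member.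

Within each reaction, how do the ring bonds stand against the bonds at C4? Start with N3-O6: at the transition state of the ethyl member, N3-O6 is further along than C4-N3, and N3-O6 is further along than C4-C2 at the transition state of the ethyl member. Then C1-O7: at the transition state of the ethyl member, C1-O7 is further along than C4-N3, and C1-O7 is further along than C4-C2 at the transition state of the ethyl member.

The pentafluorophenyl member gets the same two questions. For N3-O6, at the transition state of the pentafluorophenyl member, C4-N3 is less advanced than N3-O6, and N3-O6 is further along than C4-C2 at the transition state of the pentafluorophenyl member. For C1-O7, C1-O7 is further along than C4-N3 at the transition state of the pentafluorophenyl member, and at the transition state of the pentafluorophenyl member, C1-O7 is further along than C4-C2.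

Where on the path does the saddle point stand? As computed, the transition state is central in both members.

Where does each step end? For the products, the reaction energy in electronic energy between the separate, relaxed molecules of the two sides at ωB97M-V/def2-TZVP//B3LYP-D3(BJ)/def2-SVP in the gas phase for the ethyl member, -37.0 kcal/mol, and that for the pentafluorophenyl member, -37.3 kcal/mol, are about the same.

What do the barriers look like at the level used for the geometries? The barrier in electronic energy above the reactant at its lowest located minimum at B3LYP-D3(BJ)/def2-SVP in the gas phase for the ethyl member, 36.8 kcal/mol, is lower than that for the pentafluorophenyl member, 38.2 kcal/mol.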